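`C[N+:2](C)([O-:6])[CH2:3][C:7]#[C:4]c1ccccc1>>C[N:2](C)[O:6][C:4](c1ccccc1)=[C:7]=[CH2:3]`

`C[N+:2](C)([O-:6])[CH2:3][C:7]#[C:4]c1ccc(C#N)cc1>>C[N:2](C)[O:6][C:4](c1ccc(C#N)cc1)=[C:7]=[CH2:3]`

Each of the two reactions drawn here, read from left to right, is a [2,3] shift of propargylamine N-oxides to O-allenyl hydroxylamines.

The single change between the two structures is one cyano group: the 4-cyanophenyl member carries it on the aryl ring at a position where the phenyl member has a hydrogen. Everything else in the two reactants is drawn alike. Each reactant is a tertiary amine oxide. N2 carries a formal positive charge and is bonded to two methyl groups, to the methylene carbon C3 and to O6, which carries a formal negative charge. C3 is bonded to C7, and C7 is joined to C4 by a triple bond. In both members the C4-O6 bond forms and the C3-N2 bond breaks. C7-C3 rises to a double bond. C4-C7, a triple bond in the reactant, is drawn as a double bond in the product. The aryl ring stands on C4, an atom that gains a bond; the cyano group stands on the ring carbon opposite the one bonded to C4, away from the reacting atoms. Each product is a neutral hydroxylamine with no formal charges: N2 keeps its two methyl groups and is bonded to O6, O6 is bonded to C4, and C4, C7 and C3 make up an allene with the aryl ring at C4 and a methylene end at C3.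

Gaps of 1.0 kcal/mol or less are left uncalled; a barrier means, for both members, the height above the reactant at its lowest located minimum; all barriers here come from one level, B3LYP-D3(BJ)/def2-SVP, in the gas phase; both kinds of energy are computed on one set of geometries, optimised at B3LYP-D3(BJ)/def2-SVP, with the harmonic frequencies from there; a zero-point-corrected energy holds the electronic energy and the zero-point energy of the harmonic vibrations.

For the phenyl member the barrier in electronic energy is 13.2 kcal/mol, for the 4-cyanophenyl member it is 11.2 kcal/mol; between the two lies a gap of 2.0 kcal/mol, the 4-cyanophenyl member being the lower.

The phenyl member's barrier stands at 11.5 kcal/mol and the 4-cyanophenyl member's at 9.6 kcal/mol in the zero-point-corrected energy; the gap is 1.9 kcal/mol, and the lower barrier is the 4-cyanophenyl member's.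

The barriers move by -1.7 kcal/mol for the phenyl member and by -1.6 kcal/mol for the 4-cyanophenyl member between electronic energy and the zero-point-corrected energy; taken as the 4-cyanophenyl member's barrier less the phenyl member's, the gap is -2.0 kcal/mol in electronic energy and -1.9 kcal/mol in the zero-point-corrected energy, a move of 0.1 kcal/mol.

With 46 pairs of 36 reactions of this class counted, the sizes of the moves have these medians: 1.7 kcal/mol for a barrier, 0.1 kcal/mol for a gap; for eight of ten gaps the move is 0.1 kcal/mol or less; of the 18 pairs with a called gap in electronic energy the order is the same in the zero-point-corrected energy for 16, the other way round for none and too close to call for 2; this pair is one of those counted.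

Where a further pair of the class comes in, the gap in electronic energy carries over to the zero-point-corrected energy as it is, within 0.1 kcal/mol in eight cases of ten; a barrier by itself moves by 1.7 kcal/mol in the median, at least twice as far as a gap (0.1 kcal/mol); the 0.1 kcal/mol comes from the spread of the gaps' moves and says nothing of the error of the harmonic treatment.

This pair's gap moves by 0.1 kcal/mol, within the allowance of 0.1 kcal/mol; the order of the two holds, with the 4-cyanophenyl member the lower in electronic energy as in the zero-point-corrected energy.

How often such an estimate holds was counted on some computed cases of the class; for further cases it may hold less often.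

Outside that comparison, on the same geometries, the more reliable ωB97M-V/def2-TZVP gives electronic barriers of 23.1 kcal/mol for the phenyl member and 20.0 kcal/mol for the 4-cyanophenyl member.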